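Across this step every bond stays in place, and start and end carry one and the same drawing: `[c:9]1(ncc(-n2c(=O)cc(C)nc2C)c[cH:7]1)[N:8]1[CH2:1][CH2:3][CH:2]([CH2:4][CH2:6]1)[CH2:5]c1cccc(F)c1`. A pyridine ring holds N8, the nitrogen of a piperidine ring, on its C9, and C7 and the pyridine nitrogen flank that carbon. On the far side of the pyridine ring, a pyrimidinone ring is attached through its own ring nitrogen, which lies between the carbonyl carbon and a carbon bearing a methyl group; a second methyl group sits elsewhere on that ring. What happens here is a piperidine ring moving out of its chair. The moving atoms are C6, C4, C2, C3, C1 and N8, and the pyridine and pyrimidinone rings stay outside that set. The energies and structures are those of a neural network potential, OrbMol v2. Apart from C2, each carbon of the piperidine ring carries hydrogens alone. C2 stands opposite N8 and bears C5, a methylene link to a phenyl ring with fluorine meta to that link. Beside N8 lie C1 and C6.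

The drawing leaves several questions open. Which way does C5 point at the start? What shape does the ring reach? Does N8 stay pyramidal as the ring moves? Does the pyridine ring stay in line with N8 across C9-N8? How deep is the pucker at each point? What does the passage cost?

C5 on C2 is equatorial in the starting chair. The two minima are a chair and a twist-boat. The potential aims to copy ωB97M-V with def2-TZVPD. The total of the bond angles around N8 goes from about 350° in the chair to 359° at the top of the barrier and to about 360° in the twist-boat. The departure from flat about C9-N8 measures about 5° at the top of the barrier. In the chair the ring's puckering amplitude is 0.55 Å, at the top of the barrier 0.61 Å, in the twist-boat 0.75 Å. Barriers count from the starting minimum, in gas-phase electronic energy. The path crosses a saddle point 5.3 kcal/mol above the start. The path was traced from one initial conformer. The step ends 2.9 kcal/mol above its start. The twist-boat then faces 2.4 kcal/mol for the reverse step. This is the first leg of a ring inversion; the way on to the other chair was not computed.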